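I start with what the forecaster could see. It had the structures, the list of bonds that change, the level and the medium. It had no number of the calculation. I take the same view before I go on.

The reactant is `[H]/N=[C:2](\[C:8]#N)[C:9](=[O:1])[N:5](C)C`. C2 is the imine carbon. It carries the cyano carbon C8 and the carbonyl carbon C9. C9 carries O1 and the dimethylamino nitrogen N5. The products are `C[N:5](C)[C:8]#N` and `N=[C:2]=[C:9]=[O:1]`. So N5-C8 forms. C2-C8 breaks. N5-C9 breaks. The cyano group changes its partner, and the molecule falls into two fragments. C2, C8, N5 and C9 make up a four-membered ring at the transition state, and O1 stands outside it.

Now the forecast. The forecaster pictured the cyano carbon bridged between the carbon it leaves and the nitrogen that receives it. It reasoned that the cyano group should migrate readily and, mistakenly, that the amino nitrogen would attack C8 readily; N5 is in fact an amide nitrogen and a poor nucleophile. The forecaster thought a four-centre shift would be costly in itself. It reasoned that cutting the amide carbon-nitrogen bond would add to the cost. The barrier was expected to lie above those of ordinary pericyclic steps. The forecaster expected C8 to sit roughly equidistant from C2 and N5 at the saddle point. It guessed a stretched C2-C8 and an N5-C8 contact still long. The transition state should, in the forecaster's view, be central.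

I turn to the geometry. I take the new bond. The optimised saddle point has an N5-C8 distance of 1.44 Å at the transition state, and at the far side of the path stands an N5-C8 distance of 1.34 Å at the product end of the path. On this contact, the blind forecast of 2.00 Å for N5-C8 at the transition state came out 0.56 Å too long.

Next the bond to the imine carbon. It begins with a C2-C8 distance of 1.46 Å at the reactant end of the path, and the saddle point shows a C2-C8 distance of 2.04 Å at the transition state. The forecast of 1.92 Å for C2-C8 came out 0.12 Å too short, which counts as a hit.

The amide bond is left. I find an N5-C9 distance of 1.36 Å at the reactant end of the path and then an N5-C9 distance of 1.76 Å at the transition state.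

How far has each bond come? I need a convention here: bond orders are Wiberg bond orders in the IAO basis and charges are IAO charges, at B3LYP-D3(BJ)/def2-SVP. In the calculation, N5-C8 has made 78% of its change in bond order at the transition state. For the cyano carbon's old bond, C2-C8 has made 69% of its change in bond order. For the amide bond, N5-C9 has made 57% of its change in bond order. I note too that the bond order of C2-C8 at the transition state, 0.32, is smaller than that of N5-C9, 0.55. Over the set, the three forming and breaking bonds have made 68% of their change in bond order on average at the transition state. The bonds that stay show a C9-C2 bond order of 1.26 and a C9-O1 bond order of 1.85. As to where the saddle point lies, the blind forecast that the transition state would be central does not hold: the transition state is late. I also note that the path runs in one stage.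

Now I need energies, and I fix their terms: the level is ωB97M-V/def2-TZVP//B3LYP-D3(BJ)/def2-SVP in the gas phase and the energies are given in electronic energy, unless something else is named; a barrier is counted from the minimum at the reactant end of the path. The two ends of the path are separated by a 62.3 kcal/mol reaction energy in electronic energy between the minima at the two ends of the path at ωB97M-V/def2-TZVP//B3LYP-D3(BJ)/def2-SVP in the gas phase. How high is the climb? The geometry's own level yields an 83.1 kcal/mol barrier in electronic energy above the minimum at the reactant end of the path at B3LYP-D3(BJ)/def2-SVP in the gas phase. A second functional yields an 85.8 kcal/mol barrier in electronic energy above the minimum at the reactant end of the path at M06-2X/def2-TZVP//B3LYP-D3(BJ)/def2-SVP in the gas phase. The reference value is an 86.5 kcal/mol barrier in electronic energy above the minimum at the reactant end of the path at ωB97M-V/def2-TZVP//B3LYP-D3(BJ)/def2-SVP in the gas phase. Against that value, the blind forecast of 46.0 kcal/mol for the barrier in electronic energy above the minimum at the reactant end of the path at ωB97M-V/def2-TZVP//B3LYP-D3(BJ)/def2-SVP in the gas phase came out 40.5 kcal/mol too low.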